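`O=C[C@H:1]1[CH2:8][C:4](c2ccccc2)=[N:9]1`

Start with what hangs on the ring. The reactant is a four-membered ring of three carbons and one nitrogen, with one double bond inside the ring. C1 carries a formyl group and one hydrogen, and it is bonded to both C8 and N9. C4 carries a phenyl group and is joined to N9 by the carbon-nitrogen double bond. C8 is a plain methylene between C1 and C4, with no group of its own. So the formyl group stands on one neighbour of C8, and the phenyl group stands on the other.

The step as drawn is `O=C[C@H:1]1[CH2:8][C:4](c2ccccc2)=[N:9]1>>O=C/[CH:1]=[N:9]/[C:4](c1ccccc1)=[CH2:8]`. As drawn, from left to right, this step is a four-electron ring opening of a 1-azetine.

Reading the two sides against each other, C8-C1 breaks and the ring is gone. C8-C4 rises to a double bond, which leaves a methylene end on C4. N9-C1 rises to a double bond as well. C4-N9 drops to a single bond. That makes one bond broken, none formed, and three that only change their order. In the open chain the formyl group sits on the carbon of a new carbon-nitrogen double bond, the phenyl group sits on the carbon of a new carbon-carbon double bond, and N9 links the two.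

What stays open is what this costs, where the transition state lies, how the breaking bond looks along the way, and how the two ends compare. Those are the things I want from the calculation.

What follows is electronic energy at B3LYP-D3(BJ)/def2-SVP in the gas phase wherever nothing else is named, with each barrier counted from the minimum at the reactant end of the path. Bond orders are Wiberg bond orders in the IAO basis and charges are IAO charges.

Look at C8-C1, the bond that breaks: at 2% of the stretch of the path in which the bonds change the electronic energy at B3LYP-D3(BJ)/def2-SVP in the gas phase is 14.3 kcal/mol above the minimum at the reactant end of the path, with C8-C1 at 1.75 Å (bond order 0.91).

How many stages does the path run through? The path has a single stage.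

Where does the transition state lie? The transition state comes at 40% of the stretch of the path in which the bonds change, and judged by how far the bond changes have come, the transition state is central.

How high does it stand? The calculation finds a 31.1 kcal/mol barrier in electronic energy above the minimum at the reactant end of the path at B3LYP-D3(BJ)/def2-SVP in the gas phase. Beside that stands a 35.4 kcal/mol barrier in electronic energy above the minimum at the reactant end of the path at ωB97M-V/def2-TZVP//B3LYP-D3(BJ)/def2-SVP in the gas phase.

At what point is C8-C1 half gone? C8-C1 is half changed at 44% of the stretch of the path in which the bonds change.

Now C8-C1 again: at 76% of the stretch of the path in which the bonds change the electronic energy at B3LYP-D3(BJ)/def2-SVP in the gas phase is 18.4 kcal/mol above the minimum at the reactant end of the path, with C8-C1 at 2.40 Å (bond order 0.18). The point at 76% of that stretch is not the path's end: its energy stands 23.2 kcal/mol above the minimum at the product end of the path. The whole step comes with a reaction energy in electronic energy between the minima at the two ends of the path at B3LYP-D3(BJ)/def2-SVP in the gas phase that comes to -4.8 kcal/mol.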